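Bonds first. `[Pd:1](<-[C:2]1N(C=CN1c1c(C)cccc1C)c1c(cccc1C)C)([C@H:3](C(=O)OC)[CH2:6]c1ccccc1[C@H]1N(C(=O)CS1)c1nnc(s1)S)[Cl:5]>>[PdH:1]<-1(<-[C:2]2N(C=CN2c2c(cccc2C)C)c2c(cccc2C)C)([Cl:5])<-[CH:3](C(OC)=O)=[CH:6]1c1c(cccc1)[C@H]1N(c2sc(S)nn2)C(=O)CS1` In the drawing Pd1-H6 forms while C6-H6 breaks; C6 joins Pd1 as part of the bound alkene. The step is the loss of a beta hydrogen from a palladium alkyl to the metal. An arrow shows a ligand atom that lends electrons to the metal, and neighbouring carbons with arrows are held side-on as one unit. Both energies and geometries stem from OrbMol v2 (a neural network potential). Now I read the metal. In the starting complex Pd1 holds a dixylyl imidazolylidene carbene and chloride. C3 carries a methyl ester. C6 carries a benzene ring, and the next ring carbon holds a five-membered ring of sulfur, nitrogen and a carbonyl group, with a thiadiazole thiol on that nitrogen. At the start H6 and C6 are held by Pd1 in an agostic contact that is not drawn. At the start C3 stands across Pd1 from C2, at the end the former H6 from Cl5; rearranged forms were left out. The bound alkene ends with its two groups on one side of the double bond.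

Given a note on the starting form, the drawing and the kind of step, and no number, the forecaster reasoned that the agostic contact had already stretched C6-H6 and brought H6 near Pd1, leaving H6 only a short slide. It judged the start strained, with C3 and the carbene C2, two strong donors, set against each other across the metal. It saw the new hydride landing opposite chloride, a weak donor, and the alkene taking the site opposite the carbene, which it counted as relief. It credited the ester on C3 with making the alkene a good acceptor of back-donation, and the aryl group on C6 with conjugating with the new double bond. Against that it weighed crowding near the xylyl groups, and a broken carbon-hydrogen bond that the new contacts to the metal did not fully repay. It settled on a step slightly uphill with a small barrier, and a saddle point with the metal-hydrogen bond almost formed and C6-H6 strongly stretched.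

I take the reacting bonds now. C6-H6 is 1.18 Å at the start and 1.65 Å at the transition state. Pd1-H6 is 1.56 Å in the transition state and 1.52 Å at the end. Pd1-C6 is 2.34 Å at the start and 2.24 Å at the transition state. For Pd1-H6 at the transition state the forecast stood at 1.60 Å, 0.04 Å too long. For C6-H6 at the saddle point the forecast came to 1.50 Å, 0.15 Å too short. Then I walk the frame around them. C3-C6 passes from 1.49 Å at the start to 1.41 Å at the transition state and to 1.36 Å at the end. Pd1-C3 moves from 2.04 Å through 2.11 Å in the transition structure to 2.23 Å. Pd1-Cl5 is 2.31 Å at the start, 2.37 Å at the saddle point and 2.43 Å at the end. Pd1-C2 is 2.08 Å at the start, 2.05 Å in the transition state and 2.01 Å at the end. At the saddle point the angle C3-Pd1-Cl5 comes to 91°; it is 94° at the start and 90° at the end.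

OrbMol v2 aims to copy ωB97M-V/def2-TZVPD, and a small network trained at that level on similar steps corrected its electronic energies. Energy comes last. Values are gas-phase electronic energy, measured from the first minimum. I find a saddle point 2.9 kcal/mol above the start. The barrier belongs to one initial conformer. For the barrier the guess stood at 5.0 kcal/mol, 2.1 kcal/mol too high. Counted from the start, the final form is 7.3 kcal/mol lower. For the end minus the start the forecast came to 1.5 kcal/mol, 8.8 kcal/mol too high. Zero-point energy is missing from the electronic energies, and a hydrogen moves in this step. One barrier of the step, forward or back, lies near the method's error.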